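Notes to self on the methoxy shift in `C=C=C(C)C(N)OC`. What the forecaster could see: the two structures, the list of bonds that change, the level and the medium. What it could not see: any length, any bond order, any energy from the calculation.

Reading the drawing with the labels, `C=[C:1]=[C:8](C)[CH:4](N)[O:5]C>>C=[C:1]([O:5]C)/[C:8](C)=[CH:4]\N`. O5 carries a methyl group and sits on C4, the carbon that also bears the amino group. C1 is the middle carbon of the allene, joined to C8, and C8 carries a methyl group and is joined to C4. In the product `C=[C:1]([O:5]C)/[C:8](C)=[CH:4]\N` the oxygen stands on C1. So C4-O5 breaks and C1-O5 forms. C1-C8 drops to a single bond, and C8-C4 rises to a double bond. The reacting atoms C1, C8, C4 and O5 make a ring of four atoms at the transition state.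

Now the forecast. The forecaster reasoned that a four-centre shift of this kind is electronically disfavoured, so it expected charge separation at the transition state. It pictured the amino lone pair pushing into C4 as the oxygen departs, and it thought that this would make the leaving of O5 easy. The forecaster argued that the gas phase could not stabilise the ionic character, so the barrier should stay up. It also reasoned that amino donation and the gain of conjugation should bring the barrier down against an unassisted shift of this type. On the geometry, the forecaster expected the forming contact to be somewhat longer than the breaking one. It guessed a central transition state.

Then the calculation, geometry to begin with. For the new contact the optimised saddle point has C1-O5 at 1.70 Å at the transition state, to be set beside C1-O5 at 1.38 Å at the product end of the path. The blind forecast of 2.10 Å for C1-O5 at the transition state is 0.40 Å longer than the calculated value. The departing bond starts with C4-O5 at 1.42 Å at the reactant end of the path, and the saddle point shows C4-O5 at 1.85 Å at the transition state. For this second distance, the forecast of 1.90 Å for C4-O5 is 0.05 Å longer than the calculated value and counts as a hit. The guess that the forming contact would be longer than the breaking one does not hold: at the saddle point it is the shorter.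

Next question: how far along are the two bonds in electronic terms? A convention for these notes: by bond order is meant the Wiberg bond order in the IAO basis, by charge the IAO charge, at B3LYP-D3(BJ)/def2-SVP. The saddle point carries a C1-O5 bond order of 0.56 at the transition state and a C4-O5 bond order of 0.47. In terms of progress, C1-O5 has covered 54% of the way to its product bond order, and C4-O5 has covered 50% of the way to its product bond order. On average the two forming and breaking bonds stand at 52% of their change in bond order. As to where the saddle point lies, the blind forecast that the transition state would be central holds: the saddle point is central.

Energies come at the end of these notes. Convention: the level is ωB97M-V/def2-TZVP//B3LYP-D3(BJ)/def2-SVP in the gas phase and the energies are given in electronic energy, unless something else is named; a barrier is counted from the minimum at the reactant end of the path. Across the whole step the calculation gives a reaction energy in electronic energy between the minima at the two ends of the path at ωB97M-V/def2-TZVP//B3LYP-D3(BJ)/def2-SVP in the gas phase that comes to -20.3 kcal/mol. Getting over the four-membered saddle point takes a barrier in electronic energy above the minimum at the reactant end of the path at ωB97M-V/def2-TZVP//B3LYP-D3(BJ)/def2-SVP in the gas phase that comes to 50.9 kcal/mol. The blind forecast of 30.0 kcal/mol for the barrier in electronic energy above the minimum at the reactant end of the path at ωB97M-V/def2-TZVP//B3LYP-D3(BJ)/def2-SVP in the gas phase lies 20.9 kcal/mol under the calculated value.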